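The bonds to make and to break, atom by atom, all stand in this reaction as drawn: `CC[C:1](=[CH2:9])[C:8](=[OH+])/[CH:5]=[CH:7]/C(F)(F)F>>CC[C+:1]1[CH2:9][C@@H:7](C(F)(F)F)[CH:5]=[C:8]1O`. As drawn, from left to right, this step is a Nazarov cyclisation. C9-C7 forms, and it is the one new bond of the step. No bond breaks outright in the drawing; the other changes are changes of bond order. C9-C1 drops to a single bond, C5-C7 drops to a single bond, the bond from C8 to oxygen drops to a single bond, and C8-C5 rises to a double bond.

The reactant is an open-chain cation whose carbon backbone runs C9, C1, C8, C5, C7. C8 stands in the middle of that chain as the carbon of a protonated carbonyl group, double-bonded to an oxygen that carries one hydrogen and the formal positive charge. On one side of C8 lies C1, which bears an ethyl group and is double-bonded to C9, a methylene end with two hydrogens. On the other side lies C5, with one hydrogen, double-bonded to C7. C7 bears one hydrogen and the trifluoromethyl group, and that group is drawn trans to C8 across the C5-C7 double bond.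

C9 and C7 are the two ends of the backbone, so joining them closes a five-membered ring of carbon atoms. In the product, C7 is a new stereocentre in that ring, still carrying its hydrogen and the trifluoromethyl group. C8 now bears a hydroxyl group, and the formal positive charge stands on C1, next to the ethyl group.

Both barriers are electronic energies in the gas phase, counted from the reactant at its lowest located minimum, on geometries from B3LYP-D3(BJ)/def2-SVP. 17.0 kcal/mol at B3LYP-D3(BJ)/def2-SVP, 17.4 kcal/mol at B3LYP-D3(BJ)/def2-TZVP: this step's barrier moves by +0.4 kcal/mol between the two. Over 130 steps of the class, computed alike, that change has a median of -0.4 kcal/mol; its middle eight tenths run from -1.5 kcal/mol to +0.2 kcal/mol: this step lies over the upper end of that span. The class's median move, -0.4 kcal/mol, is small: what counts on a next step of this class computed alike is the allowance: the barrier at B3LYP-D3(BJ)/def2-SVP with the median added came within 1.1 kcal/mol of the barrier at B3LYP-D3(BJ)/def2-TZVP in eight of ten or more of these steps. On this step itself 17.0 kcal/mol with the median added gives 16.6 kcal/mol, 0.8 kcal/mol from the 17.4 kcal/mol at B3LYP-D3(BJ)/def2-TZVP: within that allowance; the allowance is the longer of the span's two sides, so a step beyond the span's nearer end can still lie within the allowance; without the median added the miss is 0.4 kcal/mol; this step is one of the 130 steps counted.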